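`CNC(=O)[C@H]1C[C@@:5]2(C)[N:9]=[N:7][C@@H:1]1[N:6]=[N:4]2`

C5-N4 and N6-C1 are the two bonds that have to break in `CNC(=O)[C@H]1C[C@@:5]2(C)[N:9]=[N:7][C@@H:1]1[N:6]=[N:4]2>>CNC(=O)[C@H]1C[C:5](C)=[N:9][N:7]=[CH:1]1.[N:6]#[N:4]`. C5 carries the methyl group, C1 carries a hydrogen, and these two carbons are the bridgeheads of the bicycle. Three bridges join them: the double-bonded pair N7 and N9, the double-bonded pair N4 and N6, and a two-carbon bridge made of a methylene and the carbon bearing the methylamide group.

What happens to the remaining bonds? N4-N6 rises to a triple bond. C5-N9 and C1-N7 each rise to a double bond, and N7-N9 drops to a single bond. The product ring has six members: C5, N9, N7, C1 and the two carbons of the bridge.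

As drawn, from left to right, this step is a retro-Diels-Alder loss of dinitrogen from the bicyclic adduct of an azine and an alkene.

Where do the structures of the calculation come from? The saddle point and the minima on both sides were optimised at B3LYP-D3(BJ)/def2-SVP, and every other level here is a single point on those geometries. Energies are given in electronic energy at B3LYP-D3(BJ)/def2-SVP in the gas phase, unless something else is named, and a barrier is counted from the reactant at its lowest located minimum.

How high is the saddle point, and what does each level make of it? The calculation starts from a 9.4 kcal/mol barrier in electronic energy above the reactant at its lowest located minimum at B3LYP-D3(BJ)/def2-SVP in the gas phase. Three levels share a second basis set. The first of them yields an 8.9 kcal/mol barrier in electronic energy above the reactant at its lowest located minimum at B3LYP/6-31G(d)//B3LYP-D3(BJ)/def2-SVP in the gas phase. The second gives a 9.2 kcal/mol barrier in electronic energy above the reactant at its lowest located minimum at B3LYP-D3(BJ)/6-31G(d)//B3LYP-D3(BJ)/def2-SVP in the gas phase. The third comes to an 11.7 kcal/mol barrier in electronic energy above the reactant at its lowest located minimum at M06-2X/6-31G(d)//B3LYP-D3(BJ)/def2-SVP in the gas phase. Two levels remain, and they share a third basis set. One of them yields an 11.7 kcal/mol barrier in electronic energy above the reactant at its lowest located minimum at PBE0-D3(BJ)/def2-TZVP//B3LYP-D3(BJ)/def2-SVP in the gas phase. The other gives a 12.0 kcal/mol barrier in electronic energy above the reactant at its lowest located minimum at ωB97M-V/def2-TZVP//B3LYP-D3(BJ)/def2-SVP in the gas phase.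

What about the energy of the whole step, once the six-membered ring and the dinitrogen stand apart? The step comes out with a -33.4 kcal/mol reaction energy in electronic energy between the separate, relaxed molecules of the two sides at B3LYP-D3(BJ)/def2-SVP in the gas phase. Next stands a -36.5 kcal/mol reaction energy in electronic energy between the separate, relaxed molecules of the two sides at B3LYP/6-31G(d)//B3LYP-D3(BJ)/def2-SVP in the gas phase. Then comes a -31.6 kcal/mol reaction energy in electronic energy between the separate, relaxed molecules of the two sides at B3LYP-D3(BJ)/6-31G(d)//B3LYP-D3(BJ)/def2-SVP in the gas phase. After that the calculation has a -33.3 kcal/mol reaction energy in electronic energy between the separate, relaxed molecules of the two sides at M06-2X/6-31G(d)//B3LYP-D3(BJ)/def2-SVP in the gas phase. The next entry is a -29.2 kcal/mol reaction energy in electronic energy between the separate, relaxed molecules of the two sides at PBE0-D3(BJ)/def2-TZVP//B3LYP-D3(BJ)/def2-SVP in the gas phase. The series ends with a -37.3 kcal/mol reaction energy in electronic energy between the separate, relaxed molecules of the two sides at ωB97M-V/def2-TZVP//B3LYP-D3(BJ)/def2-SVP in the gas phase.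

What separates each single point from the barrier at the level of the geometry? Taking the levels in the same order, in electronic energy in the gas phase, the change from B3LYP-D3(BJ)/def2-SVP to B3LYP/6-31G(d)//B3LYP-D3(BJ)/def2-SVP moves the barrier, counted from the reactant at its lowest located minimum, by 0.5 kcal/mol, which counts as about the same. Then, in electronic energy in the gas phase, the change from B3LYP-D3(BJ)/def2-SVP to B3LYP-D3(BJ)/6-31G(d)//B3LYP-D3(BJ)/def2-SVP moves the barrier, counted from the reactant at its lowest located minimum, by 0.2 kcal/mol, which counts as about the same. Next, in electronic energy in the gas phase, the change from B3LYP-D3(BJ)/def2-SVP to M06-2X/6-31G(d)//B3LYP-D3(BJ)/def2-SVP raises the barrier, counted from the reactant at its lowest located minimum, by 2.4 kcal/mol. For the third basis set, in electronic energy in the gas phase, the change from B3LYP-D3(BJ)/def2-SVP to PBE0-D3(BJ)/def2-TZVP//B3LYP-D3(BJ)/def2-SVP raises the barrier, counted from the reactant at its lowest located minimum, by 2.4 kcal/mol. Finally, in electronic energy in the gas phase, the change from B3LYP-D3(BJ)/def2-SVP to ωB97M-V/def2-TZVP//B3LYP-D3(BJ)/def2-SVP raises the barrier, counted from the reactant at its lowest located minimum, by 2.6 kcal/mol.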